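Notes to self, on `CC[C:6]#[N+:5][CH2-:3].C/[CH:1]=[CH:8]/C=O>>CC[C:6]1=[N:5][CH2:3][C@H:8](C=O)[C@H:1]1C`. Groups at the reacting atoms, as drawn: C6 carries an ethyl group and C3 is a methylene end, with N5 between them; C1 carries a methyl group and C8 carries the aldehyde group. The step drawn here, read from left to right, is a 1,3-dipolar cycloaddition of a nitrile ylide to an alkene.

The left side has two molecules. The nitrile ylide has a triple bond from C6 to N5 and a single bond from N5 to C3, with a formal plus charge on N5 and a formal minus charge on C3. The alkene is a chain of four carbons ending in the aldehyde group, with C1 and C8 as its two alkene carbons. The right side has one molecule, and it carries no formal charges. It is a five-membered ring holding one nitrogen atom. Two new bonds are drawn: C6-C1 forms and C3-C8 forms. C1-C8 drops to a single bond. The triple bond of the ylide is a double bond in the ring, between the same two atoms. No bond breaks as drawn. C1 and C8 each bear one hydrogen in the ring, and both are drawn as stereocentres.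

Each reaction energy is taken between the separate, relaxed molecules of the two sides; the comparison is of electronic energies in the gas phase; one set of geometries, optimised at B3LYP-D3(BJ)/def2-SVP, serves both levels. This step's reaction energy reads -70.0 kcal/mol at M06-2X/def2-TZVP and -73.9 kcal/mol at ωB97M-V/def2-TZVP: a shift of -3.9 kcal/mol. Within the class, over 262 counted steps, the median shift is -3.8 kcal/mol, with eight of ten between -4.3 kcal/mol and -3.4 kcal/mol; among those counted, this step lies inside that span. As to a further step of the class, the class's rule gives its reaction energy at ωB97M-V/def2-TZVP as the one at M06-2X/def2-TZVP less 3.8 kcal/mol, with a margin of 0.5 kcal/mol (how far the span above reaches from its median); what the margin covers is the shift's spread among the counted steps, not the error of either level. On this step: -70.0 kcal/mol less 3.8 kcal/mol gives -73.8 kcal/mol, against -73.9 kcal/mol at ωB97M-V/def2-TZVP; the difference, 0.1 kcal/mol, is inside the margin.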